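`N#C[C:2]([CH:6]=[CH2:4])=[CH2:9].CN1C(=O)[CH:3]=[CH:8]C1=O`

Six atoms carry every change in this family of reactions: C4, C6, C2 and C9 of a butadiene, and C3 and C8 of the ring alkene of an imide. At the transition state the reacting atoms form a ring of six atoms. C4-C3 forms and C9-C8 forms. C6-C2 rises to a double bond. C4-C6 drops to a single bond, C2-C9 drops to a single bond, and C3-C8 drops to a single bond. The cyano member shows the whole event: `N#C[C:2]([CH:6]=[CH2:4])=[CH2:9].CN1C(=O)[CH:3]=[CH:8]C1=O>>CN1C(=O)[C@H:3]2[CH2:4][CH:6]=[C:2](C#N)[CH2:9][C@H:8]2C1=O`.

What stays the same from member to member? The imide `CN1C(=O)C=CC1=O` is the partner in all five cases, a five-membered ring with a methyl group on nitrogen and a carbonyl group on either side of the alkene.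

What differs, and where does it sit? Only the group on C2 changes. C2 is an inner carbon of the butadiene and is bonded directly to the methylene end C9. The other methylene end, C4, is reached from C2 through C6. The group therefore stands one bond from the end that closes C9-C8 and two bonds from the end that closes C4-C3. The dienes are `C=CC(=C)C#N`, `C=CC(=C)F`, `C=CC(=C)Cl`, `C=CC(=C)C` and `C=CC(=C)C(F)(F)F`.

How can the five be grouped as drawn? In the fluoro and chloro members a halogen atom is attached to C2. In the cyano, methyl and trifluoromethyl members the attached atom is a carbon: one with a triple bond to nitrogen, one with three hydrogens, one with three fluorines.

How high is the climb in each case? A convention comes before any energy: the level is ωB97M-V/def2-TZVP//B3LYP-D3(BJ)/def2-SVP in the gas phase and the energies are given in electronic energy, unless something else is named; a barrier is counted from the separated molecules. Starting with the first two dienes, the barrier in electronic energy above the separated molecules at ωB97M-V/def2-TZVP//B3LYP-D3(BJ)/def2-SVP in the gas phase for the fluoro member, 13.4 kcal/mol, is higher than that for the cyano member, 11.9 kcal/mol. Between the two halogens, the barrier in electronic energy above the separated molecules at ωB97M-V/def2-TZVP//B3LYP-D3(BJ)/def2-SVP in the gas phase for the fluoro member, 13.4 kcal/mol, is higher than that for the chloro member, 12.1 kcal/mol. Going on from chlorine to a carbon group, the barrier in electronic energy above the separated molecules at ωB97M-V/def2-TZVP//B3LYP-D3(BJ)/def2-SVP in the gas phase for the chloro member, 12.1 kcal/mol, and that for the methyl member, 11.2 kcal/mol, are about the same. For the two remaining carbon groups, the barrier in electronic energy above the separated molecules at ωB97M-V/def2-TZVP//B3LYP-D3(BJ)/def2-SVP in the gas phase for the methyl member, 11.2 kcal/mol, and that for the trifluoromethyl member, 11.0 kcal/mol, are about the same. Over all five the calculation leaves a range of 2.4 kcal/mol between the lowest and the highest value of the barrier in electronic energy above the separated molecules at ωB97M-V/def2-TZVP//B3LYP-D3(BJ)/def2-SVP in the gas phase in the series.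

How far have the new bonds come at the saddle point? One definition is needed here: by bond order is meant the Wiberg bond order in the IAO basis, by charge the IAO charge, at B3LYP-D3(BJ)/def2-SVP. On the position along the path, the transition state is early in all five members. In the cyano case the two forming bonds have made 31% of their change in bond order on average at the transition state of the cyano member, and in the fluoro case the two forming bonds have made 32% of their change in bond order on average at the transition state of the fluoro member.

Do the two new bonds keep pace with each other? The group on C2 stands beside one of them only. With fluorine on C2, at the transition state of the fluoro member, C9-C8 and C4-C3 are about equally far along. The computed structures show a synchronicity of 0.97 at the transition state of the fluoro member, and for another member a synchronicity of 0.92 at the transition state of the cyano member.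

What does each cycloaddition give back once the cyclohexene ring is closed? The products differ as the dienes do, with the group now on a carbon of the new double bond, as in `CN1C(=O)[C@H]2CC(C(F)(F)F)=CC[C@H]2C1=O`. Listed for all five, in rising order of the reaction energy in electronic energy between the separate, relaxed molecules of the two sides at ωB97M-V/def2-TZVP//B3LYP-D3(BJ)/def2-SVP in the gas phase: the trifluoromethyl member, -53.9 kcal/mol; the methyl member, -52.2 kcal/mol, and the cyano member, -51.8 kcal/mol, and the chloro member, -51.5 kcal/mol, about the same; the fluoro member, -50.2 kcal/mol.

Does the reaction energy go along with the barrier here?

Among the five members, in every pair that differs in both, the lower barrier in electronic energy above the separated molecules at ωB97M-V/def2-TZVP//B3LYP-D3(BJ)/def2-SVP in the gas phase goes with the lower reaction energy between the separate, relaxed molecules of the two sides.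

Now the carbon next to the varied group. The optimised saddle points have C9 with a charge of -0.22 e at the transition state of the cyano member, C9 with a charge of -0.23 e at the transition state of the trifluoromethyl member and C9 with a charge of -0.25 e at the transition state of the methyl member. For the halogens they have C9 with a charge of -0.26 e at the transition state of the chloro member and C9 with a charge of -0.29 e at the transition state of the fluoro member.

Does the charge on C9 go along with the barrier?

Among the five members, in every pair that differs in both, the lower barrier in electronic energy above the separated molecules at ωB97M-V/def2-TZVP//B3LYP-D3(BJ)/def2-SVP in the gas phase goes with the less negative charge on C9 at the transition state.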